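What are the barrier and the reaction energy of the step `CC1(N)[CH2:9][CH:3]1[OH:7].O[CH:8]=[CH2:2]>>CC(N)([CH2:9][CH:8](O)[CH3:2])[CH:3]=[O:7]`, in which a cyclopropanol and an enol give one open-chain aldehyde? The convention wanted for the answer is this: barriers are counted from the separate reactants, each as the data set optimised it on its own; unless something else is named they are given in electronic energy, in the gas phase, at B3LYP-D3/TZVP. The energies are the RGD1 data set's own, at B3LYP-D3/TZVP; the set assigned the saddle point to this reaction with a trained classifier and reports no path followed from it at a DFT level; bond orders and charges are ours, at B3LYP-D3(BJ)/def2-SVP on the data set's geometries.

The solution begins with the drawn structures. The reactant `CC1(N)[CH2:9][CH:3]1[OH:7]` holds a three-membered ring in which C9 and C3 are bonded, and C3 carries the hydroxyl group made of O7 and H7. The reactant `O[CH:8]=[CH2:2]` has a double bond between C8, which bears its own hydroxyl group, and the methylene carbon C2. In the product `CC(N)([CH2:9][CH:8](O)[CH3:2])[CH:3]=[O:7]` the small ring is gone. C9 is bonded to C8, C2 has become a methyl group that holds the former H7, and C3 with O7 is an aldehyde group.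

Four bonds are therefore made or lost. C2-H7 forms and C8-C9 forms; O7-H7 breaks and C9-C3 breaks. C3-O7 rises to a double bond, and C8-C2 drops to a single bond. The six atoms H7, O7, C3, C9, C8 and C2 close a ring of six at the transition state, so all changes can be written in one cycle.

What does this ring look like at the saddle point? The geometry has lengths of 1.20 Å for C2-H7 and 2.49 Å for C8-C9 and 1.45 Å for O7-H7 and 1.79 Å for C9-C3 at the transition state.

How far has each bond changed there? On the meaning of the terms: charges are IAO charges and bond orders are Wiberg bond orders in the IAO basis, at B3LYP-D3(BJ)/def2-SVP on the data set's geometries. For the hydrogen between its two heavy atoms, O7-H7 has made 71% of its change in bond order at the transition state, and C2-H7 has made 67% of its change in bond order. For the two bonds of the carbon skeleton, C9-C3 has made 37% of its change in bond order, and C8-C9 has made 27% of its change in bond order. How does the hydrogen transfer compare with the carbon skeleton? On the forming bonds, at the transition state, C2-H7 is further along than C8-C9; on the breaking bonds, O7-H7 is further along than C9-C3 at the transition state. The two bonds that change only in order appear as C3-O7 with a bond order of 1.34 at the transition state and C8-C2 with a bond order of 1.25.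

Where does the saddle point stand overall? The answer from the bond orders: on average the four forming and breaking bonds stand at 51% of their change in bond order, and the saddle point is central.

How high is the barrier for this six-membered transition state? The calculation gives a barrier in electronic energy at B3LYP-D3/TZVP in the gas phase (above the separate reactants, each as the data set optimised it on its own) that comes to 35.7 kcal/mol.

What does opening the three-membered ring and making the aldehyde give back? The calculation gives a reaction energy of -42.3 kcal/mol in electronic energy at B3LYP-D3/TZVP in the gas phase (between the molecules of the two sides, each as the data set optimised it on its own). For the back reaction the calculation gives a 78.1 kcal/mol reverse barrier in electronic energy at B3LYP-D3/TZVP in the gas phase (above the product as the data set optimised it on its own).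

In short: a barrier of 35.7 kcal/mol in electronic energy at B3LYP-D3/TZVP in the gas phase (above the separate reactants, each as the data set optimised it on its own); a reaction energy of -42.3 kcal/mol in electronic energy at B3LYP-D3/TZVP in the gas phase (between the molecules of the two sides, each as the data set optimised it on its own).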